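In the six-membered ring of `CC(C)[C:3]1=[C:8](C)[CH2:2][S@:7](=O)[O:4][CH2:6]1`, C8 carries a methyl group and C3 an isopropyl group, and these two carbons share the ring double bond. Next to them stand the methylene carbons C2 and C6. C2 is bonded to the sulfur S7, C6 to the oxygen O4, and S7 and O4 are bonded to each other, with a further oxygen double-bonded to S7.

What does the step do with this ring? It reads `CC(C)[C:3]1=[C:8](C)[CH2:2][S@:7](=O)[O:4][CH2:6]1>>CC(C)[C:3]([C:8](C)=[CH2:2])=[CH2:6].O=[S:7]=[O:4]`. The step drawn here, read from left to right, is a retro-hetero-Diels-Alder loss of sulfur dioxide from a sultine to a diene. C2-S7 and C6-O4 break. C2-C8 and C3-C6 rise to double bonds, C3-C8 drops to a single bond, and O4-S7 gains double-bond character.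

What should this cost? The forecaster judged the ring a weakly bound adduct. It reasoned that the carbon-sulfur bond and the allylic carbon-oxygen bond were far weaker than ordinary carbon-carbon bonds. Opening this ring should therefore need much less energy than a retro-cycloaddition of carbon atoms alone. The forecaster thought that the methyl and isopropyl groups would help further by stabilising the growing conjugated system.

And the energy of the whole reaction? The forecaster reasoned that two single bonds were traded for one new pi bond plus the sulfur-oxygen multiple bonding regained in free sulfur dioxide. It expected the separated products to lie uphill of the ring in electronic energy.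

How high is the climb? What follows is electronic energy at ωB97M-V/def2-TZVP on geometries from B3LYP-D3(BJ)/def2-SVP in the gas phase, with each barrier counted from the reactant at its lowest located minimum, wherever nothing else is named. This step's numbers are for its exo transition state, which lies above the endo one. The climb to the saddle point comes out as a barrier of 26.0 kcal/mol at ωB97M-V/def2-TZVP//B3LYP-D3(BJ)/def2-SVP in the gas phase, in electronic energy, above the reactant at its lowest located minimum. The blind forecast of 22.0 kcal/mol for the barrier in electronic energy above the reactant at its lowest located minimum at ωB97M-V/def2-TZVP//B3LYP-D3(BJ)/def2-SVP in the gas phase came out 4.0 kcal/mol too low.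

What becomes of that figure once the nuclei vibrate? Zero-point energy is the vibrational energy that a molecule keeps even in its lowest vibrational state. Going from electronic energy to electronic energy with zero-point energy at B3LYP-D3(BJ)/def2-SVP in the gas phase lowers the barrier, counted from the reactant at its lowest located minimum, by 1.9 kcal/mol. The step then shows a barrier of 24.1 kcal/mol at ωB97M-V/def2-TZVP//B3LYP-D3(BJ)/def2-SVP in the gas phase, in electronic energy with zero-point energy, above the reactant at its lowest located minimum.

Next comes enthalpy, with a barrier of 24.3 kcal/mol at ωB97M-V/def2-TZVP//B3LYP-D3(BJ)/def2-SVP in the gas phase, in enthalpy, above the reactant at its lowest located minimum. Going from electronic energy to enthalpy at B3LYP-D3(BJ)/def2-SVP in the gas phase lowers the barrier, counted from the reactant at its lowest located minimum, by 1.7 kcal/mol.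

Free energy is the next question. The harmonic treatment gives a barrier of 24.1 kcal/mol at ωB97M-V/def2-TZVP//B3LYP-D3(BJ)/def2-SVP in the gas phase, in free energy (harmonic, 1 atm), above the reactant at its lowest located minimum. Going from electronic energy to free energy (harmonic, 1 atm) at B3LYP-D3(BJ)/def2-SVP in the gas phase lowers the barrier, counted from the reactant at its lowest located minimum, by 1.9 kcal/mol.

How do the low modes enter? Their treatment after Grimme gives a barrier of 24.0 kcal/mol at ωB97M-V/def2-TZVP//B3LYP-D3(BJ)/def2-SVP in the gas phase, in free energy (low modes after Grimme, 1 atm), above the reactant at its lowest located minimum. Going from electronic energy to free energy (low modes after Grimme, 1 atm) at B3LYP-D3(BJ)/def2-SVP in the gas phase lowers the barrier, counted from the reactant at its lowest located minimum, by 2.0 kcal/mol.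

That leaves the standard state. The harmonic treatment now has a barrier of 24.1 kcal/mol at ωB97M-V/def2-TZVP//B3LYP-D3(BJ)/def2-SVP in the gas phase, in free energy (harmonic, 1 M), above the reactant at its lowest located minimum. The treatment after Grimme has a barrier of 24.0 kcal/mol at ωB97M-V/def2-TZVP//B3LYP-D3(BJ)/def2-SVP in the gas phase, in free energy (low modes after Grimme, 1 M), above the reactant at its lowest located minimum.

Where does the step lead? The path ends with a reaction energy of 7.9 kcal/mol at B3LYP-D3(BJ)/def2-SVP in the gas phase, in electronic energy, between the minima at the two ends of the path. The same ends show a reaction energy of 5.5 kcal/mol at ωB97M-V/def2-TZVP//B3LYP-D3(BJ)/def2-SVP in the gas phase, in electronic energy, between the minima at the two ends of the path. The two sides show a reaction energy of 11.9 kcal/mol at ωB97M-V/def2-TZVP//B3LYP-D3(BJ)/def2-SVP in the gas phase, in electronic energy, between the separate, relaxed molecules of the two sides. The blind forecast of 4.0 kcal/mol for the reaction energy in electronic energy between the separate, relaxed molecules of the two sides at ωB97M-V/def2-TZVP//B3LYP-D3(BJ)/def2-SVP in the gas phase came out 7.9 kcal/mol too low.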